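What has to happen to the atoms in `O=[C:1]1[CH2:7][C:5](C2CC2)=[CH:6][CH2:8][O:3]1>>O=[C:1]=[O:3].C1CC1[C:5](=[CH2:7])[CH:6]=[CH2:8]`, and how high is the barrier on the way?

Two bonds have to break, C7-C1 and C8-O3, and no new connection between atoms is made anywhere. Start with the ring of `O=[C:1]1[CH2:7][C:5](C2CC2)=[CH:6][CH2:8][O:3]1` as drawn. It has six members: C1, C7, C5, C6, C8 and O3. C1 is the carbonyl carbon, which holds an exocyclic oxygen and is bonded to the ring oxygen O3, so the ring is a lactone. C7 is a methylene between C1 and C5. C5 bears the cyclopropyl group and is joined to C6 by the ring's one carbon-carbon double bond. C8 is another methylene, between C6 and O3.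

Now cut C7-C1 and C8-O3. C1 and O3 leave the ring as one unit, with the exocyclic oxygen still on C1. That unit is `O=[C:1]=[O:3]`, carbon dioxide, and in it O3-C1 rises to a double bond. The four carbons that remain, C7, C5, C6 and C8, make an open chain, and its two ends have each lost a bond. C7 makes up for this with its neighbour C5, so C7-C1 gives way to a C7-C5 link that rises to a double bond. C8 does the same with its neighbour C6, and C6-C8 rises to a double bond. The drawn double bond between C5 and C6 is given up, and C5-C6 drops to a single bond. The result is the diene `[CH2:8]=[CH:6][C:5](=[CH2:7])C1CC1`, with the cyclopropyl ring still on C5 and untouched. Six bonds change in the same step. What remains to ask is how high the pass is between the lactone and this pair of products.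

Each number in a solvent rests on single points at the gas-phase geometries, in electronic energy at B3LYP-D3(BJ)/def2-SVP, and is set against the gas phase; the barrier is counted from the minimum at the reactant end of the path; up to 0.5 kcal/mol counts as about the same.

The calculation finds a barrier of 35.0 kcal/mol in the gas phase.

The conductor-like model lowers the barrier by 3.7 kcal/mol in acetonitrile and lowers it by 1.9 kcal/mol in toluene.

SMD lowers the barrier by 2.6 kcal/mol in acetonitrile and lowers it by 0.9 kcal/mol in toluene.

Between the conductor-like model and SMD the barrier differs most for acetonitrile: by 1.1 kcal/mol, SMD's being the higher.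

Charges are IAO charges.

The labelled atoms are the ring atoms of the lactone as drawn, C1, C7, C5, C6, C8 and O3: at them C7-C1 and C8-O3 break, C7-C5, C6-C8 and O3-C1 each rise to a double bond, and C5-C6 drops to a single bond.

The labelled atoms bear 0.28 e more charge, whatever its sign, at the transition state than at the reactant end of the path.

Of every 100 steps computed alike whose labelled atoms bear over 0.10 e more charge, signs aside, at the transition state, acetonitrile in the conductor-like model lowers the barrier in 64, leaves it about the same in 20 and raises it in 16: this step is one of the 64 with the lower barrier; in SMD acetonitrile lowers this step's barrier.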